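`O=[S@:4]1[CH2:9][C:1](c2ccccc2F)=[CH:7][CH2:3][O:6]1`

The ring has six atoms: S4, C9, C1, C7, C3 and O6. Sulfur S4 carries a second oxygen outside the ring and sits between O6 and the methylene C9. C9 is joined to C1, which bears the ortho-fluorophenyl group and a double bond to C7. C7 is joined to the methylene C3, and C3 is bound to O6. Drawn out in full, the step is `O=[S@:4]1[CH2:9][C:1](c2ccccc2F)=[CH:7][CH2:3][O:6]1>>O=[S:4]=[O:6].Fc1ccccc1[C:1](=[CH2:9])[CH:7]=[CH2:3]`.

As drawn, from left to right, this step is a retro-hetero-Diels-Alder loss of sulfur dioxide from a sultine to a diene.

The two bonds that break are C9-S4 and C3-O6. On paper C1-C7 drops to a single bond, while C9-C1 and C7-C3 each rise to a double bond, and O6-S4 rises to a double bond as well. The six reacting atoms form a ring at the transition state, on the exo path.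

The forecaster reasoned that both breaking bonds were rather weak bonds to heteroatoms. It judged the ring a poorly stabilized arrangement. It expected the fluorophenyl group on C1 to conjugate with the new double bond to C9 and to stabilize the transition state. The forecaster reasoned that C3-O6 would break with some ionic character, and that this would lower the barrier. For the overall energy, the forecaster reasoned that the lost single bonds would be traded for new carbon-carbon and sulfur-oxygen double-bond character. It expected the gain in conjugation and the relief of the ring to fall short of the lost bonds, so the electronic energy should end modestly uphill.

Energies are given in electronic energy at ωB97M-V/def2-TZVP//B3LYP-D3(BJ)/def2-SVP in the gas phase, unless something else is named, and a barrier is counted from the reactant at its lowest located minimum. For this exo saddle point the calculation finds a barrier of 26.6 kcal/mol in electronic energy above the reactant at its lowest located minimum at ωB97M-V/def2-TZVP//B3LYP-D3(BJ)/def2-SVP in the gas phase. The blind forecast of 28.0 kcal/mol for the barrier in electronic energy above the reactant at its lowest located minimum at ωB97M-V/def2-TZVP//B3LYP-D3(BJ)/def2-SVP in the gas phase came out 1.4 kcal/mol too high, which counts as a hit.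

How much does the answer hang on the method? Keeping the structures of the saddle point and of the minima on both sides as B3LYP-D3(BJ)/def2-SVP gave them, the barrier in electronic energy above the reactant at its lowest located minimum in the gas phase is 21.8 kcal/mol at B3LYP-D3(BJ)/def2-SVP, 20.8 kcal/mol at B3LYP/6-31G(d), 29.6 kcal/mol at M06-2X/6-311+G(d,p), 23.1 kcal/mol at PBE0-D3(BJ)/def2-TZVP and 26.6 kcal/mol at ωB97M-V/def2-TZVP. Each method can also be held against the one that supplied the geometries. Among these shifts, set against B3LYP-D3(BJ)/def2-SVP, B3LYP/6-31G(d)//B3LYP-D3(BJ)/def2-SVP moves the barrier, counted from the reactant at its lowest located minimum, by 1.0 kcal/mol, which counts as about the same, both in electronic energy in the gas phase. Next, set against B3LYP-D3(BJ)/def2-SVP, PBE0-D3(BJ)/def2-TZVP//B3LYP-D3(BJ)/def2-SVP raises the barrier, counted from the reactant at its lowest located minimum, by 1.3 kcal/mol, both in electronic energy in the gas phase. Also, set against B3LYP-D3(BJ)/def2-SVP, M06-2X/6-311+G(d,p)//B3LYP-D3(BJ)/def2-SVP raises the barrier, counted from the reactant at its lowest located minimum, by 7.8 kcal/mol, both in electronic energy in the gas phase.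

A chemist also asks about the solvent, and the calculation tries two continuum models in each of two solvents. With the first model, going from the gas phase to a conductor-like polarizable continuum model of acetonitrile at B3LYP-D3(BJ)/def2-SVP, in electronic energy, moves the barrier, counted from the reactant at its lowest located minimum, by 0.3 kcal/mol, which counts as about the same. With the second, going from the gas phase to the SMD (solvation model based on density) continuum model of acetonitrile at B3LYP-D3(BJ)/def2-SVP, in electronic energy, moves the barrier, counted from the reactant at its lowest located minimum, by 0.0 kcal/mol, which counts as about the same. For the other solvent, going from the gas phase to a conductor-like polarizable continuum model of toluene at B3LYP-D3(BJ)/def2-SVP, in electronic energy, moves the barrier, counted from the reactant at its lowest located minimum, by 0.1 kcal/mol, which counts as about the same. Its second model adds this: going from the gas phase to the SMD (solvation model based on density) continuum model of toluene at B3LYP-D3(BJ)/def2-SVP, in electronic energy, moves the barrier, counted from the reactant at its lowest located minimum, by 0.2 kcal/mol, which counts as about the same.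

Where does the step lead? The path ends with a reaction energy of 4.0 kcal/mol in electronic energy between the minima at the two ends of the path at ωB97M-V/def2-TZVP//B3LYP-D3(BJ)/def2-SVP in the gas phase. The same path also has a reaction energy of 6.6 kcal/mol in electronic energy between the minima at the two ends of the path at B3LYP-D3(BJ)/def2-SVP in the gas phase. The calculation also reports a reaction energy of 10.6 kcal/mol in electronic energy between the separate, relaxed molecules of the two sides at ωB97M-V/def2-TZVP//B3LYP-D3(BJ)/def2-SVP in the gas phase. The blind forecast of 6.0 kcal/mol for the reaction energy in electronic energy between the separate, relaxed molecules of the two sides at ωB97M-V/def2-TZVP//B3LYP-D3(BJ)/def2-SVP in the gas phase came out 4.6 kcal/mol too low.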